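`COC(=O)[C:9]1=[C:7](C2CC2)[CH2:6][C:5](=[O:1])[CH2:2]1`

Let us start with what sits on the board. The ketone is a five-membered carbon ring. Its carbonyl carbon C5 carries the oxygen O1 and has a methylene carbon on each side, C2 and C6. Beyond those methylene carbons stand C9 and C7, joined by the ring's double bond. C9 bears the ester group and C7 bears the cyclopropyl group. We write the reaction out in full: `COC(=O)[C:9]1=[C:7](C2CC2)[CH2:6][C:5](=[O:1])[CH2:2]1>>COC(=O)[C:9]([C:7](C1CC1)=[CH2:6])=[CH2:2].[C-:5]#[O+:1]`. The step drawn here, read from left to right, is a cheletropic loss of carbon monoxide from a cyclic ketone to a diene. Reading across the arrow, we see that C6-C5 and C2-C5 break and that C5 leaves with O1 as carbon monoxide. C6-C7 and C9-C2 each rise to a double bond, C5-O1 rises to a triple bond, and C7-C9 drops to a single bond.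

What could one say from these structures alone? The forecaster reasoned that the barrier should come from two strong carbon-carbon bonds stretching at once. The forecaster expected the ester group on C9 to conjugate with the growing double bond at C9-C2, and it reasoned that C2-C5 would therefore weaken ahead of C6-C5. The forecaster thought the cyclopropyl group on C7 would help the new double bond at C6-C7 less than the ester would help its own. It reasoned that the diene and carbon monoxide would recover less than all of the bonding lost, so the transition state should sit near the middle of the path. The forecaster expected one continuous stage through a single saddle.

Now we walk the path. The level is B3LYP-D3(BJ)/def2-SVP in the gas phase and the energies are given in electronic energy, unless something else is named; a barrier is counted from the minimum at the reactant end of the path. By bond order is meant the Wiberg bond order in the IAO basis. We fix our eyes on C6-C5 and C2-C5, the two bonds at C5. 3% into the stretch of the path in which the bonds change, the electronic energy at B3LYP-D3(BJ)/def2-SVP in the gas phase stands at 18.5 kcal/mol above the minimum at the reactant end of the path; C6-C5 is 1.62 Å long (bond order 0.88), C2-C5 is 1.56 Å long (0.93).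

Where does the transition state lie? The transition state lies at 55% of the stretch of the path in which the bonds change. On its position, the blind forecast that the transition state would be central does not hold: the two breaking bonds have made 61% of their change in bond order at the transition state, on average: by that measure (under 40% early, over 60% late) it is late; where it lies on the way, in per cent of the stretch, is another measure.

How high is the climb to it? The calculation offers a barrier in electronic energy above the minimum at the reactant end of the path at ωB97M-V/def2-TZVP//B3LYP-D3(BJ)/def2-SVP in the gas phase that comes to 59.8 kcal/mol. The path's own figure is a barrier in electronic energy above the minimum at the reactant end of the path at B3LYP-D3(BJ)/def2-SVP in the gas phase that comes to 58.2 kcal/mol. The blind forecast of 47.0 kcal/mol for the barrier in electronic energy above the minimum at the reactant end of the path at B3LYP-D3(BJ)/def2-SVP in the gas phase lies 11.2 kcal/mol under the calculated value.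

Do C6-C5 and C2-C5 change together or one after the other? C6-C5 reaches half of its change at 45% of the stretch of the path in which the bonds change, and C2-C5 reaches half of its change at 50% of that stretch. Concerning the sequence, the blind forecast that C2-C5 would change before C6-C5 along the path has the numbers leaning against it: they put C6-C5 ahead, though not by enough on every measure for a firm call. The forecast that the path would run in one stage holds: the path has a single stage.

We look once more at C6-C5 and C2-C5, on the far side of the saddle point. 74% into the stretch of the path in which the bonds change, the electronic energy at B3LYP-D3(BJ)/def2-SVP in the gas phase stands at 53.9 kcal/mol above the minimum at the reactant end of the path; C6-C5 is 2.42 Å long (bond order 0.16), C2-C5 is 2.33 Å long (0.18). At 74% of that stretch the path is not yet at its end: the energy there lies 18.6 kcal/mol above the minimum at the product end of the path. The calculation gives a reaction energy in electronic energy between the minima at the two ends of the path at B3LYP-D3(BJ)/def2-SVP in the gas phase that comes to 35.3 kcal/mol. B3LYP-D3(BJ)/def2-SVP puts this step's reaction energy too high: on the same geometries ωB97M-V/def2-TZVP gives +29.5 kcal/mol.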